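Come with me to the reactant end of the path, where every bond still stands as drawn. Here is the whole change, labels included: `COc1ccc(C[S:2]C)cc1.N#C[CH2:6][Br:3]>>COc1ccc(C[S@+:2](C)[CH2:6]C#N)cc1.[Br-:3]`. Read the left side with me. You have two neutral molecules. In one, S2 is a sulfur joined to two carbons: one belongs to a methyl group, and the other is a methylene that links S2 to a benzene ring, which carries a methoxy group para to that methylene. In the other molecule, C6 is a methylene carbon that holds the cyano group on one side and Br3 on the other.

Now the right side. S2 has three carbons on it, C6 among them, and it bears a formal positive charge. Br3 stands alone as bromide with a formal negative charge. You are looking at a cation and an anion where you had two neutral molecules.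

As drawn, from left to right, this step is a bimolecular alkylation of a sulfide by an alkyl halide to a sulfonium salt.

Two bonds change, and you can read them straight off the drawing: S2-C6 forms and C6-Br3 breaks. The methoxy group, the ring and the cyano group keep all their bonds as drawn. Keep those two labels in view as we walk the path from here.

A word on the numbers to come: energies are given in electronic energy at B3LYP-D3(BJ)/ma-def2-SVP (with p functions on hydrogen) in a conductor-like polarizable continuum model of acetonitrile, unless something else is named, and a barrier is counted from the complex of the two partners; the geometries were optimised in that medium too. Also, by bond order is meant the Wiberg bond order in the IAO basis, by charge the IAO charge. The path itself is plain to state: the path has a single stage.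

Where does the transition state lie on that path? The transition state comes at 48% of the stretch of the path in which the bonds change. And is it early, central or late by the bond changes themselves? Judged by how far the bond changes have come at the transition state, 47% on average (under 40% early, over 60% late), the transition state is central; the per cent of the stretch says where it lies on the way, which is another measure.

Now put your eye on S2, C6 and Br3, the three atoms at the heart of this change. At 50% of the stretch of the path in which the bonds change the electronic energy at B3LYP-D3(BJ)/ma-def2-SVP (with p functions on hydrogen) in a conductor-like polarizable continuum model of acetonitrile is 13.0 kcal/mol above the complex of the two partners, with S2-C6 at 2.46 Å (bond order 0.40), C6-Br3 at 2.52 Å (0.42).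

How high is the climb to the top of the path? You get a 13.0 kcal/mol barrier in electronic energy above the complex of the two partners at B3LYP-D3(BJ)/ma-def2-SVP (with p functions on hydrogen) in a conductor-like polarizable continuum model of acetonitrile. Beside it stands a 21.4 kcal/mol barrier in electronic energy above the complex of the two partners at ωB97M-V/def2-TZVP//B3LYP-D3(BJ)/ma-def2-SVP (with p functions on hydrogen) in a conductor-like polarizable continuum model of acetonitrile.

Now look again at S2-C6 and C6-Br3. At 96% of the stretch of the path in which the bonds change the electronic energy at B3LYP-D3(BJ)/ma-def2-SVP (with p functions on hydrogen) in a conductor-like polarizable continuum model of acetonitrile is 0.5 kcal/mol below the complex of the two partners, with S2-C6 at 1.98 Å (bond order 0.85), C6-Br3 at 2.96 Å (0.06).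

Note that at 96% of that stretch the path is not yet at its end: the energy there lies 8.4 kcal/mol above the minimum at the product end of the path. The calculation finds a reaction energy in electronic energy between the minima at the two ends of the path at B3LYP-D3(BJ)/ma-def2-SVP (with p functions on hydrogen) in a conductor-like polarizable continuum model of acetonitrile that comes to -8.9 kcal/mol.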